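The aldehyde `[O:2]=[CH:1]Cc1ccoc1` has a hydrogen and a methylene group on its carbonyl carbon C1, and that methylene group leads on to a furan ring. The diene `[CH2:9]=[CH:4][CH:6]=[CH2:7]` carries nothing but hydrogen on its end carbons C9 and C7.

What do the two make? The step as drawn is `[CH2:9]=[CH:4][CH:6]=[CH2:7].c1cc(C[CH:1]=[O:2])co1>>c1cc(C[C@@H:1]2[CH2:9][CH:4]=[CH:6][CH2:7][O:2]2)co1`. C9-C1 forms and C7-O2 forms, so the product holds a ring of six atoms. C4-C6 rises to a double bond. C9-C4 drops to a single bond, C6-C7 drops to a single bond and C1-O2 drops to a single bond. As drawn, from left to right, this step is a hetero-Diels-Alder reaction of a diene with a heterodienophile. The transition state on this path is exo, and its reacting atoms form a ring of six atoms.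

What should such a pair cost? The forecaster reasoned that no group activated the carbonyl. It reasoned that the diene had no donor substituent either. It argued that a carbonyl pi bond was a poorer partner than an alkene pi bond. Bringing the diene into its s-cis form was expected to add to the cost.

What should the step release? The forecaster reasoned that two pi bonds were traded for two new single bonds. It expected a release of energy, though less than in an all-carbon cycloaddition.

How high is the saddle point? Unless something else is named, barriers are counted from the separated molecules and given in electronic energy, in the gas phase, at ωB97M-V/def2-TZVP//B3LYP-D3(BJ)/def2-SVP. The calculation yields a 25.4 kcal/mol barrier above the separated molecules, in electronic energy at ωB97M-V/def2-TZVP//B3LYP-D3(BJ)/def2-SVP in the gas phase. The blind forecast of 28.0 kcal/mol for the barrier in electronic energy above the separated molecules at ωB97M-V/def2-TZVP//B3LYP-D3(BJ)/def2-SVP in the gas phase lies 2.6 kcal/mol over the calculated value.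

Does that figure stay put across levels on the same geometries? The barrier in electronic energy above the separated molecules in the gas phase, always with the saddle point and the minima on both sides as optimised at B3LYP-D3(BJ)/def2-SVP, comes to 20.1 kcal/mol at B3LYP-D3(BJ)/def2-SVP, 27.3 kcal/mol at B3LYP/6-31G(d), 18.1 kcal/mol at PBE0-D3(BJ)/def2-SVP, 20.6 kcal/mol at PBE0-D3(BJ)/def2-TZVP and 25.4 kcal/mol at ωB97M-V/def2-TZVP. Set against the level of the geometry, in electronic energy in the gas phase, the change from B3LYP-D3(BJ)/def2-SVP to B3LYP/6-31G(d)//B3LYP-D3(BJ)/def2-SVP raises the barrier, counted from the separated molecules, by 7.2 kcal/mol. The same starting point serves a second comparison: in electronic energy in the gas phase, the change from B3LYP-D3(BJ)/def2-SVP to PBE0-D3(BJ)/def2-SVP//B3LYP-D3(BJ)/def2-SVP lowers the barrier, counted from the separated molecules, by 2.0 kcal/mol. The third comparison completes the set: in electronic energy in the gas phase, the change from B3LYP-D3(BJ)/def2-SVP to PBE0-D3(BJ)/def2-TZVP//B3LYP-D3(BJ)/def2-SVP moves the barrier, counted from the separated molecules, by 0.5 kcal/mol: the two values count as about the same.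

Where does the step lead? The step has a reaction energy that comes to -26.2 kcal/mol between the minima at the two ends of the path, in electronic energy at ωB97M-V/def2-TZVP//B3LYP-D3(BJ)/def2-SVP in the gas phase. The path shows a reaction energy that comes to -24.6 kcal/mol between the minima at the two ends of the path, in electronic energy at B3LYP-D3(BJ)/def2-SVP in the gas phase. The two sides show a reaction energy that comes to -27.7 kcal/mol between the separate, relaxed molecules of the two sides, in electronic energy at ωB97M-V/def2-TZVP//B3LYP-D3(BJ)/def2-SVP in the gas phase. The blind forecast of -22.0 kcal/mol for the reaction energy in electronic energy between the separate, relaxed molecules of the two sides at ωB97M-V/def2-TZVP//B3LYP-D3(BJ)/def2-SVP in the gas phase lies 5.7 kcal/mol over the calculated value.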